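`C[C@H:7]1[CH:1]=[C:9](c2ncco2)[CH2:2][S:4]1(=O)=O`

The case under discussion starts at the reactant end of the path, with a five-membered ring made up of S4, C7, C1, C9 and C2; the step as drawn is `C[C@H:7]1[CH:1]=[C:9](c2ncco2)[CH2:2][S:4]1(=O)=O>>C/[CH:7]=[CH:1]\[C:9](c1ncco1)=[CH2:2].O=[S:4]=O`. Read around the ring, the reactant has a sulfur atom, S4, that carries two oxygen atoms and is bonded to two carbons, C7 and C2. C7 bears a methyl group and one hydrogen and is a stereocentre as drawn. C2 is a methylene group that links S4 to C9. C9 carries the oxazole ring, attached through the carbon that stands between that ring's oxygen and nitrogen, and it is joined by the one carbon-carbon double bond of the five-membered ring to C1, which bears one hydrogen and is bonded to C7.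

As drawn, from left to right, this step is a cheletropic loss of sulfur dioxide from a 3-sulfolene to a diene.

Comparing the two sides of the drawing settles which bonds are involved. On the right, S4 stands apart with its two oxygens as `O=[S:4]=O`, and the four carbons C7, C1, C9 and C2 form the open chain of `[CH2:2]=[C:9](/[CH:1]=[CH:7]\C)c1ncco1`. Two bonds break, C7-S4 and C2-S4. C7-C1 rises to a double bond, C9-C2 rises to a double bond, and C1-C9 drops to a single bond. The oxazole ring and the methyl group are carried along unchanged as drawn.

The drawing names these changes; it says nothing about their energy or their timing. Several questions stay open. How high is the barrier between the two ends of the path? Where along the path does the transition state lie? Do the two carbon-sulfur bonds change together or one after the other? And what is left of those bonds on the far side of the transition state?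

Two conventions apply from here on. Barriers are counted from the minimum at the reactant end of the path; unless something else is named they are given in electronic energy, in the gas phase, at B3LYP-D3(BJ)/def2-SVP. In the same way, charges are IAO charges and bond orders are Wiberg bond orders in the IAO basis.

The answers lie in the stretch of the path in which the bonds change, and the place to start is its saddle point. The transition state lies at 50% of the stretch of the path in which the bonds change. The bonds to read at that saddle point are the two that join S4 to carbon, and in the calculation, 50% into the stretch of the path in which the bonds change, the electronic energy at B3LYP-D3(BJ)/def2-SVP in the gas phase stands at 22.5 kcal/mol above the minimum at the reactant end of the path; C7-S4 is 2.51 Å long (bond order 0.24), C2-S4 is 2.19 Å long (0.42). Judged by how far the bond changes have come, the transition state is central.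

As to the height of that saddle point, the calculation gives the step a 22.5 kcal/mol barrier in electronic energy above the minimum at the reactant end of the path at B3LYP-D3(BJ)/def2-SVP in the gas phase. Beside it stands a 37.6 kcal/mol barrier in electronic energy above the minimum at the reactant end of the path at ωB97M-V/def2-TZVP//B3LYP-D3(BJ)/def2-SVP in the gas phase.

The two carbon-sulfur bonds can also be followed separately, each by the place on the path where its own change reaches its midpoint. C7-S4 reaches half of its change at 39% of the stretch of the path in which the bonds change, and C2-S4 reaches half of its change at 53% of that stretch. At the transition state, C7-S4 is further along than C2-S4. Across the path as a whole, the path has a single stage.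

Attention now moves beyond the transition state, to the close of the stretch, with the energy and the same two bonds still the things to look at. How much of each bond to S4 is left there? 99% into the stretch of the path in which the bonds change, the electronic energy at B3LYP-D3(BJ)/def2-SVP in the gas phase stands at 9.9 kcal/mol above the minimum at the reactant end of the path; C7-S4 is 3.01 Å long (bond order 0.02), C2-S4 is 2.76 Å long (0.08).

The point at 99% of that stretch is not the path's end: its energy stands 7.2 kcal/mol above the minimum at the product end of the path. The calculation finds a reaction energy of 2.7 kcal/mol in electronic energy between the minima at the two ends of the path at B3LYP-D3(BJ)/def2-SVP in the gas phase. Oxidised sulfur needs a larger basis than def2-SVP. On the same geometries the more reliable ωB97M-V/def2-TZVP gives this step a reaction energy of +14.6 kcal/mol.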